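I need the bonds to make and break, and I read them off `FC(F)(F)[C:2]([CH:6]=[CH2:7])=[CH2:1].CCC(=O)[C:8](C)=[CH2:5]>>CCC(=O)[C@@:8]1(C)[CH2:1][C:2](C(F)(F)F)=[CH:6][CH2:7][CH2:5]1`. C7-C5 forms. C1-C8 forms. No bond breaks outright. C2-C1 drops to a single bond. C7-C6 drops to a single bond. C5-C8 drops to a single bond. C6-C2 rises to a double bond. I trace the new ring as drawn in the product: C8, C1, C2, C6, C7, C5, back to C8. That makes six atoms. C2 keeps the trifluoromethyl group. C8 keeps its methyl group and the propanoyl group, and it ends up with four carbon neighbours.

As drawn, from left to right, this step is a Diels-Alder reaction.

Now I fix the structures I will use. The saddle point and the minima on both sides were optimised at B3LYP-D3(BJ)/def2-SVP. At that saddle point the reacting atoms form a ring of six atoms, and the transition state is endo, with the propanoyl carbonyl group s-cis to the reacting C5-C8 double bond. Everything else I look at is a single point on those geometries: PBE0-D3(BJ)/def2-TZVP, then ωB97X-D/def2-SVP. Three questions stay open. What does each of these levels do to the barrier? How high is the barrier at each one? What reaction energy does each one give?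

I need a convention before any number: what follows is electronic energy at B3LYP-D3(BJ)/def2-SVP in the gas phase, with each barrier counted from the separated molecules, wherever nothing else is named. I take the shifts now, one level at a time. I begin with PBE0-D3(BJ)/def2-TZVP. In electronic energy in the gas phase, the change from B3LYP-D3(BJ)/def2-SVP to PBE0-D3(BJ)/def2-TZVP//B3LYP-D3(BJ)/def2-SVP raises the barrier, counted from the separated molecules, by 2.8 kcal/mol. I write that down and turn to ωB97X-D/def2-SVP. In electronic energy in the gas phase, the change from B3LYP-D3(BJ)/def2-SVP to ωB97X-D/def2-SVP//B3LYP-D3(BJ)/def2-SVP raises the barrier, counted from the separated molecules, by 4.2 kcal/mol.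

Now the barriers themselves, in the same order, with the geometry's own level at the head. I commit to the starting value: the saddle point carries a barrier of 8.5 kcal/mol above the separated molecules, in electronic energy at B3LYP-D3(BJ)/def2-SVP in the gas phase. For the next level the calculation has a barrier of 11.3 kcal/mol above the separated molecules, in electronic energy at PBE0-D3(BJ)/def2-TZVP//B3LYP-D3(BJ)/def2-SVP in the gas phase. For the last one I note a barrier of 12.7 kcal/mol above the separated molecules, in electronic energy at ωB97X-D/def2-SVP//B3LYP-D3(BJ)/def2-SVP in the gas phase.

One question remains, and it concerns the two ends of the step. On one side stand the two starting molecules, on the other the product ring. The calculation assigns a -48.5 kcal/mol reaction energy between the separate, relaxed molecules of the two sides, in electronic energy at B3LYP-D3(BJ)/def2-SVP in the gas phase. Next comes a -51.8 kcal/mol reaction energy between the separate, relaxed molecules of the two sides, in electronic energy at PBE0-D3(BJ)/def2-TZVP//B3LYP-D3(BJ)/def2-SVP in the gas phase. I close with a -56.9 kcal/mol reaction energy between the separate, relaxed molecules of the two sides, in electronic energy at ωB97X-D/def2-SVP//B3LYP-D3(BJ)/def2-SVP in the gas phase.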